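I look at the two reactants first: `C[C@H:5]1[CH2:2][N:3](C)[C:1]1=O` and `C[N:3]1[CH2:2][C@@H:5](C(F)(F)F)[C:1]1=O`. Each is a four-membered ring. C1 is the carbonyl carbon. It is bonded to N3, and N3 carries a methyl group. C2 is a plain methylene. C5 carries the group that varies: methyl in one member, trifluoromethyl in the other. That is the one change.

I write out the step: `C[C@H:5]1[CH2:2][N:3](C)[C:1]1=O>>C[CH:5]=[CH2:2].C[N:3]=[C:1]=O`. C5-C1 breaks. C2-N3 breaks. C5-C2 rises to a double bond, and N3-C1 rises to a double bond. The ring falls apart into an alkene and an isocyanate. Both members give the same isocyanate. So the change sits on C5, an atom that loses a bond and ends up in the alkene.

What would one expect from the structures alone? The forecaster reasoned that the transition state would be polarized, with some positive character on C5 and C2. The forecaster reasoned that a methyl group on C5 would stabilize that character and give the more stable alkene. The forecaster argued that a trifluoromethyl group would do the opposite through its inductive pull. The forecaster expected the methyl member to open more easily. The forecaster judged that the gap would be clear but not enormous, since the effect would pass through a single bond to the reacting atom.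

I need a scale for the energies: what follows is electronic energy at ωB97M-V/def2-TZVP on geometries from B3LYP-D3(BJ)/def2-SVP in the gas phase wherever nothing else is named, with each barrier counted from the reactant at its lowest located minimum. The blind forecast that the methyl member would have the lower barrier holds: the barrier in electronic energy above the reactant at its lowest located minimum at ωB97M-V/def2-TZVP//B3LYP-D3(BJ)/def2-SVP in the gas phase for the methyl member, 59.3 kcal/mol, is lower than that for the trifluoromethyl member, 60.6 kcal/mol. On the size of the gap, the blind forecast of 3.0 kcal/mol for the gap by which the methyl member would lie below the other, both barriers taken in electronic energy above the reactant at its lowest located minimum at ωB97M-V/def2-TZVP//B3LYP-D3(BJ)/def2-SVP in the gas phase, came out 1.7 kcal/mol too large, which counts as a hit. Going from one member to the other, the barrier in electronic energy above the reactant at its lowest located minimum at ωB97M-V/def2-TZVP//B3LYP-D3(BJ)/def2-SVP in the gas phase of the methyl member lies 1.3 kcal/mol below that of the trifluoromethyl member.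

Now I go to the transition states, one member beside the other. By bond order is meant the Wiberg bond order in the IAO basis, by charge the IAO charge, at B3LYP-D3(BJ)/def2-SVP. The varied group sits on C5. The bond to ask about next is C5-C1. C5-C1 at the transition state of the methyl member, 1.79 Å, is shorter than that bond at the transition state of the trifluoromethyl member, 2.07 Å. I take the other breaking bond now. C2-N3 at the transition state of the trifluoromethyl member, 2.10 Å, is shorter than that bond at the transition state of the methyl member, 2.31 Å. I check the methyl member on its own. C2-N3 is further along than C5-C1 at the transition state of the methyl member. I place both saddle points on the path. The transition state of the methyl member is central, and the transition state of the trifluoromethyl member is late.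

I read the charges atom by atom, around the ring. The charge on C5 at the transition state of the trifluoromethyl member, -0.31 e, is more negative than that at the transition state of the methyl member, -0.14 e. One step along, the charge on C2 at the transition state of the trifluoromethyl member, -0.09 e, and that at the transition state of the methyl member, -0.10 e, are about the same. The forecast of some positive character on C5 and C2 is not borne out by these atomic charges, which are negative in both members. Then comes the nitrogen: the charge on N3 at the transition state of the trifluoromethyl member, -0.37 e, is more positive than that at the transition state of the methyl member, -0.40 e. Then the carbonyl carbon: the charge on C1 at the transition state of the trifluoromethyl member, 0.50 e, is more positive than that at the transition state of the methyl member, 0.43 e.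

Where does the step end? The reaction energy in electronic energy between the separate, relaxed molecules of the two sides at ωB97M-V/def2-TZVP//B3LYP-D3(BJ)/def2-SVP in the gas phase for the trifluoromethyl member, 18.5 kcal/mol, and that for the methyl member, 18.0 kcal/mol, are about the same. I keep a second pair of barriers for the end. The barrier in electronic energy above the reactant at its lowest located minimum at B3LYP-D3(BJ)/def2-SVP in the gas phase for the trifluoromethyl member, 58.9 kcal/mol, and that for the methyl member, 58.1 kcal/mol, are about the same.

Does the C5-C1 distance go along with the barrier here?

In this pair the lower barrier in electronic energy above the reactant at its lowest located minimum at ωB97M-V/def2-TZVP//B3LYP-D3(BJ)/def2-SVP in the gas phase goes with the shorter C5-C1 distance at the transition state.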